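The sulfine `Clc1ccc(/[CH:3]=[S+:5]/[O-:7])cc1` carries a chlorophenyl group and a hydrogen on C3, which is doubly bonded to S5. S5 bears the formal positive charge, and O7, attached to it, the formal negative charge. The alkyne `CS[C:2]#[C:4]C` has a methylthio group on C2 and a methyl group on C4, so the two ends of its triple bond carry different groups. The product is `CS[C:2]1=[C:4](C)[C@H:3](c2ccc(Cl)cc2)[S:5][O:7]1`. As drawn, from left to right, this step is a 1,3-dipolar cycloaddition of a sulfine (a thiocarbonyl oxide) to an alkyne.

Read atom by atom, the product has C3 joined to C4 and O7 joined to C2. The methylthio group stays on C2, next to O7. The methyl group stays on C4, next to C3, and the chlorophenyl group and the hydrogen stay on C3, which is drawn as a stereocentre. The ring runs C2, C4, C3, S5, O7, five atoms in all, and the formal charges of the sulfine are gone. Two bonds form, C3-C4 and O7-C2. C3-S5 drops to a single bond. C4-C2, a triple bond in the alkyne, is a double bond in the ring.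

Those changes can be read from the drawing. The height of the saddle point between the two ends cannot. How high is it? And is "the barrier" one number for this saddle point, or does the figure move when the same geometries are evaluated by another method?

What follows is electronic energy at ωB97M-V/def2-TZVP on geometries from B3LYP-D3(BJ)/def2-SVP in the gas phase wherever nothing else is named, with each barrier counted from the separated molecules. For this saddle point the calculation arrives at a barrier in electronic energy above the separated molecules at ωB97M-V/def2-TZVP//B3LYP-D3(BJ)/def2-SVP in the gas phase that comes to 17.6 kcal/mol.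

Now the same geometries with other methods beside it. With the saddle point and the minima on both sides kept as optimised at B3LYP-D3(BJ)/def2-SVP, the barrier in electronic energy above the separated molecules in the gas phase comes to 6.3 kcal/mol at B3LYP-D3(BJ)/def2-SVP, 17.9 kcal/mol at M06-2X/def2-TZVP, 6.0 kcal/mol at PBE0-D3(BJ)/def2-SVP, 19.3 kcal/mol at ωB97X-D/def2-TZVP and 17.6 kcal/mol at ωB97M-V/def2-TZVP. Each comparison starts from the method that supplied the geometries. Going from B3LYP-D3(BJ)/def2-SVP to M06-2X/def2-TZVP//B3LYP-D3(BJ)/def2-SVP, in electronic energy in the gas phase, raises the barrier, counted from the separated molecules, by 11.6 kcal/mol. In the second comparison, going from B3LYP-D3(BJ)/def2-SVP to PBE0-D3(BJ)/def2-SVP//B3LYP-D3(BJ)/def2-SVP, in electronic energy in the gas phase, moves the barrier, counted from the separated molecules, by 0.3 kcal/mol, which counts as about the same. In the third, going from B3LYP-D3(BJ)/def2-SVP to ωB97X-D/def2-TZVP//B3LYP-D3(BJ)/def2-SVP, in electronic energy in the gas phase, raises the barrier, counted from the separated molecules, by 13.0 kcal/mol.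

Where does the step lead? The step has a reaction energy of -48.8 kcal/mol in electronic energy between the minima at the two ends of the path at B3LYP-D3(BJ)/def2-SVP in the gas phase. It also has a reaction energy of -43.5 kcal/mol in electronic energy between the minima at the two ends of the path at ωB97M-V/def2-TZVP//B3LYP-D3(BJ)/def2-SVP in the gas phase.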